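`CN(C)C(=O)c1cccc[c:8]1[O:2][C:4](C)=[S:5]`

The reacting atoms of this case can be placed from the drawing alone. C8 is a carbon of a benzene ring and carries O2. O2 is bonded to C4, and C4 bears a methyl group and a double bond to S5. The ring carbon next to C8 bears a dimethylamide group. The reaction as drawn is `CN(C)C(=O)c1cccc[c:8]1[O:2][C:4](C)=[S:5]>>CN(C)C(=O)c1cccc[c:8]1[S:5][C:4](C)=[O:2]`. The step drawn here, read from left to right, is a 1,3 shift of an aryl group from oxygen to sulfur in O-aryl thiono compounds.

Reading the two sides against each other, C8-O2 breaks and C8-S5 forms. O2, C4 and S5 stay joined in a chain on both sides of the drawing, but the double bond changes place: O2-C4 rises to a double bond, and C4-S5 drops to a single bond. The methyl group and the dimethylamide group are drawn alike on both sides. Two questions are open. How high is the saddle point between these two structures at each level of theory? And what energy separates the two ends of the step at each of those levels?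

The saddle point and the minima on both sides were optimised at B3LYP-D3(BJ)/def2-SVP, and every other level in this discussion is a single point on those geometries. For all that comes next, unless something else is named, barriers are counted from the reactant at its lowest located minimum and given in electronic energy, in the gas phase, at B3LYP-D3(BJ)/def2-SVP.

The shifts from that reference come ahead of the barriers themselves. The levels are taken by name: B3LYP/6-31G(d), next PBE0-D3(BJ)/def2-SVP and ωB97X-D/def2-SVP, and then M06-2X/6-311+G(d,p). In the first comparison, with B3LYP-D3(BJ)/def2-SVP as the reference, B3LYP/6-31G(d)//B3LYP-D3(BJ)/def2-SVP moves the barrier, counted from the reactant at its lowest located minimum, by no more than 1.0 kcal/mol, in electronic energy in the gas phase: the two values count as about the same. In the second, with B3LYP-D3(BJ)/def2-SVP as the reference, PBE0-D3(BJ)/def2-SVP//B3LYP-D3(BJ)/def2-SVP gives a barrier, counted from the reactant at its lowest located minimum, that is 1.1 kcal/mol higher, in electronic energy in the gas phase. In the third, with B3LYP-D3(BJ)/def2-SVP as the reference, ωB97X-D/def2-SVP//B3LYP-D3(BJ)/def2-SVP gives a barrier, counted from the reactant at its lowest located minimum, that is 4.1 kcal/mol higher, in electronic energy in the gas phase. In the fourth, with B3LYP-D3(BJ)/def2-SVP as the reference, M06-2X/6-311+G(d,p)//B3LYP-D3(BJ)/def2-SVP gives a barrier, counted from the reactant at its lowest located minimum, that is 4.5 kcal/mol higher, in electronic energy in the gas phase.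

Now the barriers themselves, beginning at the reference. For the passage of the aryl group from O2 to S5, the calculation finds a barrier of 43.2 kcal/mol above the reactant at its lowest located minimum, in electronic energy at B3LYP-D3(BJ)/def2-SVP in the gas phase. The first name in the order carries a barrier of 42.2 kcal/mol above the reactant at its lowest located minimum, in electronic energy at B3LYP/6-31G(d)//B3LYP-D3(BJ)/def2-SVP in the gas phase. Next stands a barrier of 44.3 kcal/mol above the reactant at its lowest located minimum, in electronic energy at PBE0-D3(BJ)/def2-SVP//B3LYP-D3(BJ)/def2-SVP in the gas phase. Then comes a barrier of 47.3 kcal/mol above the reactant at its lowest located minimum, in electronic energy at ωB97X-D/def2-SVP//B3LYP-D3(BJ)/def2-SVP in the gas phase. The last name carries a barrier of 47.7 kcal/mol above the reactant at its lowest located minimum, in electronic energy at M06-2X/6-311+G(d,p)//B3LYP-D3(BJ)/def2-SVP in the gas phase.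

The second question concerns the two ends of the path, the structure with S5 doubly bonded to C4 and the structure with O2 doubly bonded to C4. The reference places between them a reaction energy of -10.3 kcal/mol between the reactant and the product, each at its lowest located minimum, in electronic energy at B3LYP-D3(BJ)/def2-SVP in the gas phase. In the same order of names, the step next has a reaction energy of -9.6 kcal/mol between the reactant and the product, each at its lowest located minimum, in electronic energy at B3LYP/6-31G(d)//B3LYP-D3(BJ)/def2-SVP in the gas phase. Then stands a reaction energy of -10.5 kcal/mol between the reactant and the product, each at its lowest located minimum, in electronic energy at PBE0-D3(BJ)/def2-SVP//B3LYP-D3(BJ)/def2-SVP in the gas phase. After it comes a reaction energy of -10.1 kcal/mol between the reactant and the product, each at its lowest located minimum, in electronic energy at ωB97X-D/def2-SVP//B3LYP-D3(BJ)/def2-SVP in the gas phase. The last name carries a reaction energy of -10.0 kcal/mol between the reactant and the product, each at its lowest located minimum, in electronic energy at M06-2X/6-311+G(d,p)//B3LYP-D3(BJ)/def2-SVP in the gas phase.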